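`[Pd+:6](<-[OH:5][B-:1]1([c:2]2ccc(cc2)F)OCCO1)(<-[P:3](C(C)(C)C)(C)C(C)(C)C)[c:4]1c(C(Nc2c[nH]nc2C(NC2CCNCC2)=O)=O)c(ccc1)F`

Here are the two aryl groups in our coupling step: the ring attached through C4 sits directly on Pd6 and carries a fluorine plus an amide arm that runs to a pyrazole and on to a piperidine, while the para-fluorophenyl ring attached through C2 sits on B1: `[Pd+:6](<-[OH:5][B-:1]1([c:2]2ccc(cc2)F)OCCO1)(<-[P:3](C(C)(C)C)(C)C(C)(C)C)[c:4]1c(C(Nc2c[nH]nc2C(NC2CCNCC2)=O)=O)c(ccc1)F>>[Pd:6](<-[OH:5][B:1]1OCCO1)(<-[P:3](C(C)(C)C)(C)C(C)(C)C)([c:4]1cccc(F)c1C(Nc1c(n[nH]c1)C(NC1CCNCC1)=O)=O)[c:2]1ccc(cc1)F`. Pd6 also holds O5, a hydroxy oxygen whose other bond runs to B1, and the drawing puts a positive charge on Pd6 and a negative one on B1. P3 belongs to di-tert-butylmethylphosphine. Besides C2 and O5, B1 holds the pair of oxygens of an ethylene glycol ring. Both energies and geometries were computed with OrbMol v2, a neural network potential.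

Which group moves, and in which direction? The step is an aryl transfer from boron to palladium (a transmetalation). Which bonds change? Pd6-C2 forms and C2-B1 breaks. Is C2 already in contact with the metal before anything happens? The drawing leaves it out, but C2 bridges B1 and Pd6 from the start.

Now for the shape, beginning with the moving carbon. Pd6-C2 goes from 2.36 Å at the start to 2.15 Å in the transition structure and to 2.04 Å at the end. At the start C2-B1 is 1.64 Å, at the transition state 1.97 Å. How does the boron centre respond as it lets go of its aryl group? The total of the angles between the oxygens at B1 moves from 325° through 341° in the transition structure to 360°. What happens along the oxygen link between the metal and boron? At the saddle point B1-O5 stands at 1.46 Å; it is 1.55 Å at the start and 1.39 Å at the end. Does the aryl group that stays on the metal take part? At the saddle point Pd6-C4 is 1.98 Å; it is 1.97 Å at the start and 1.98 Å at the end. And the phosphine? At the start Pd6-P3 is 2.29 Å, at the saddle point 2.33 Å, at the end 2.40 Å. The potential was trained to match ωB97M-V in def2-TZVPD.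

How are the groups arranged around the metal as the aryl group arrives? At the transition state the four atoms on Pd6 pair off, C2 across from P3 and O5 across from C4. The angle P3-Pd6-C2 is 178° at the saddle point and 176° at the end. In the end drawing, Pd6 holds both aryl groups along with P3 and O5, and the boron ring stays attached through O5.

What does the step cost? Numbers mean gas-phase electronic energy, measured from the starting minimum, except where stated. The step faces a barrier of 7.7 kcal/mol in electronic energy. One initial conformer stands behind the barrier. Adding the thermal terms gives 6.8 kcal/mol as the free energy of activation at 298 K (low modes treated after Grimme). The same saddle point sits at 11.6 kcal/mol in electronic energy for the reverse step. The end lies 3.9 kcal/mol below the start in electronic energy. In free energy at 298 K, the end minus the start is -5.2 kcal/mol. Only this one step of the cycle was calculated.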